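`CS(c1cc(ccc1)-c1cc2c(ncnc2[NH:6][C@H]2C[CH2:5][N:2]([CH2:4]2)[C:3]([CH2:7]C)=[O:1])s1)(=O)=O`

I start with what sits on the bond. C3 carries O1 and C7, and C7 ends the propanoyl group in a methyl. N2 sits in a pyrrolidine ring, with C5 on one flank and C4 on the other. Here is the whole molecule: `CS(c1cc(ccc1)-c1cc2c(ncnc2[NH:6][C@H]2C[CH2:5][N:2]([CH2:4]2)[C:3]([CH2:7]C)=[O:1])s1)(=O)=O`. C4 leads to the ring carbon that holds the amine nitrogen, and H6 sits on that nitrogen. The same nitrogen joins a thienopyrimidine, which carries a phenyl ring with a methylsulfonyl group. No bond forms or breaks: this is a turn about the carbon-nitrogen bond of a tertiary amide. The axis is C3-N2, and I follow the atoms around it. The geometries and energies were obtained with a neural network potential, OrbMol v2. The drawing gives me bonds and leaves the shape open. Which ring carbon faces O1 at each end? Does N2 keep its shape on the way up? Does the axis stretch at the top? Does C7 stay put? Can H6 reach O1 during the turn? What does the turn cost?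

I take the ends first. C5 and C4 trade places: C5 is on the side of O1 in the starting form, C4 in the final form. In the starting form the dihedral angle O1-C3-N2-C5 is about 0°, at the top of the barrier 59°, in the final form about 180°. The torsion angle O1-C3-N2-C4 moves from about -175° through -57° at the top of the barrier to about 0°.

Now I look at the top. At the top of the barrier both groups on N2 lean toward O1, one on each face of the carbonyl plane. The total of the bond angles around N2 reads about 330° at the top of the barrier, against 360° in the starting form and 360° in the final form.

Next I read the bonds. C3-N2 moves from 1.36 Å in the starting form to 1.44 Å at the top of the barrier and to 1.36 Å in the final form. C3-O1 reads 1.21 Å at the top of the barrier, against 1.22 Å in the starting form and 1.22 Å in the final form. C3-C7 moves from 1.52 Å through 1.50 Å at the top of the barrier to 1.51 Å. C7-C3 turns as well on the way.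

The amine hydrogen is my last geometric question. In the starting form the contact H6···O1 is 4.6 Å, at the top of the barrier 2.2 Å, in the final form 4.9 Å.

The potential imitates ωB97M-V with def2-TZVPD. With the shape in hand, I turn to the energies. Energies are gas-phase electronic energy, measured from the starting minimum. The climb to the top takes a barrier of 16.1 kcal/mol. The path was traced from one starting conformer. From the top, the path gives a barrier of 13.8 kcal/mol for the way back. The end lies 2.3 kcal/mol above the start. Just one of the two paths over the top was calculated.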